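The forecaster saw the drawn structures, the list of bonds that change, and the method to be used; it saw no number from the calculation. The reactant is `C[C:3](=[CH:9]/O)/[C:4](C)=[CH:2]\N`, an open chain of four carbons with two double bonds. C3 and C4 are the inner carbons, and each carries a methyl group. C9 bears the hydroxy group and C2 the amino group. The product is `C[C:3]1=[C:4](C)[C@@H:2](N)[C@@H:9]1O`, a four-membered ring. Between the two drawings C9-C2 forms. C3-C9 drops to a single bond, and so does C4-C2. C3-C4 rises to a double bond. Nothing breaks, and the four reacting carbons make up the ring at the transition state.

From the structures alone, the forecaster reasoned that the small ring would lie above the open chain in energy. It reasoned further that the amino and hydroxy groups would give up their conjugation with the double bonds once C2 and C9 become saturated. The methyl groups on the new double bond were expected to help somewhat, but the forecaster thought that this would not make up for what is given up. Since the product should be the less stable side, the forecaster concluded that the transition state would look like the product, with the new bond fairly short. For the barrier, the forecaster argued that the chain would have to fold and that both terminal carbons would have to rotate while the new bond forms. It thought the lone pairs of the terminal groups could steady the transition state somewhat, and it expected an extended reactant to add to the cost.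

Now the calculation, geometry and bonding before energy. A word on terms: by bond order is meant the Wiberg bond order in the IAO basis, by charge the IAO charge, at B3LYP-D3(BJ)/def2-SVP on the data set's geometries. The saddle point shows C9-C2 measuring 2.30 Å at the transition state and C9-C2 with a bond order of 0.46. On how far the new bond has come: C9-C2 stands at 46% of its change in bond order. Around the ring the calculation gives C3-C9 with a bond order of 1.29, C3-C4 with a bond order of 1.50 and C4-C2 with a bond order of 1.26. The two carbons that join are C9 with a charge of 0.02 e and C2 with a charge of -0.04 e.

For the energies a convention is needed: barriers are counted from the reactant as the data set optimised it on its own; unless something else is named they are given in electronic energy, in the gas phase, at B3LYP-D3/TZVP. Bond orders and charges are ours, at B3LYP-D3(BJ)/def2-SVP on the geometries of the RGD1 data set; the energies are that set's own, at B3LYP-D3/TZVP; the set assigned the saddle point to this reaction with a trained classifier, and it reports no path followed from it at a DFT level. The calculation gives a barrier of 57.2 kcal/mol in electronic energy at B3LYP-D3/TZVP in the gas phase (above the reactant as the data set optimised it on its own). Between the two sides it gives a reaction energy in electronic energy at B3LYP-D3/TZVP in the gas phase (between the molecules of the two sides, each as the data set optimised it on its own) that comes to 11.8 kcal/mol. For the ring opening it gives a reverse barrier in electronic energy at B3LYP-D3/TZVP in the gas phase (above the product as the data set optimised it on its own) that comes to 45.4 kcal/mol.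

That leaves the three items to be checked one at a time. On the height of the barrier: the blind forecast of 40.0 kcal/mol for the barrier in electronic energy at B3LYP-D3/TZVP in the gas phase (above the reactant as the data set optimised it on its own) came out 17.2 kcal/mol too low. On the position of the transition state: the blind forecast that the transition state would be late does not hold: this is a central transition state. On the length of the new bond: the blind forecast of 2.12 Å for C9-C2 at the transition state came out 0.18 Å too short.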